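Start with the groups on the reacting atoms in `C[C@@H:6]([C:2](=O)O)[CH2:1]N>>C/[CH:6]=[CH:1]/N.O=[CH:2]O`: C1 is a methylene carbon with an amino group, C6 beside it carries a methyl group and one hydrogen, and C2, bonded to C6, is the carbon of a carboxylic acid group. Sorted by what happens to the bonds, this step stands with steps that start from one molecule, from two public data sets, recomputed at one level, in which likewise a carbon-hydrogen bond forms, a carbon-carbon bond breaks, a carbon-hydrogen bond breaks and a carbon-carbon single bond becomes a double bond. Membership goes by the changing bonds and by which of them share an atom, not by what else the molecule bears; the largest member has 10 non-hydrogen atoms. What are you looking at? The reactant `C[C@H:6]([CH2:1]N)[C:2](=O)O` is a beta-amino acid with one stereocentre, C6, as drawn, and it splits into two molecules, the enamine `C/[CH:6]=[CH:1]/N` and formic acid `O=[CH:2]O`. Which hydrogen is involved? It is H1, one of the two hydrogens on C1. The C1-H1 bond breaks and the C2-H1 bond forms. Which bond between carbons goes? C6-C2 breaks, which parts the acid group from the carbon chain. C6-C1 rises to a double bond. What is new in the products? The enamine has a carbon-carbon double bond, drawn trans, with the methyl group and one hydrogen on C6 and the amino group and one hydrogen on C1. In formic acid, C2 bears the former H1 and its two oxygens. At the saddle point the reacting atoms C1, C6, C2 and H1 form a ring of four atoms. The two barriers are taken from the minimum at the reactant end of the path; one level serves throughout, B3LYP-D3(BJ)/def2-SVP in the gas phase, for geometries and harmonic frequencies too; in this class one molecule passes through the saddle point. A barrier with zero-point energy is the electronic barrier plus the change in the energy that vibrations retain at absolute zero. A correction of -3.9 kcal/mol leads from this step's barrier of 72.5 kcal/mol in electronic energy to 68.6 kcal/mol with zero-point energy. 270 steps of the class are counted: their median correction is -3.7 kcal/mol, and four of five run from -5.7 kcal/mol to -2.9 kcal/mol; this step's correction lies inside that range. The rule to carry over: electronic barrier less 3.7 kcal/mol gives the barrier with zero-point energy, within 2.0 kcal/mol for at least four in five counted steps. Here: 68.8 kcal/mol with the median correction, 68.6 kcal/mol by the calculation: 0.2 kcal/mol apart, inside the margin.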